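`N#CC[C@@H:4]1[CH:1]=[CH:8][CH2:6][O:9][S@:7]1=O`

Start with the ring in which the bonds change: at the saddle point the reacting atoms form a ring of six, C4, C1, C8, C6, O9 and S7, and the shape is endo. The step as drawn, with labels on the reacting atoms: `N#CC[C@@H:4]1[CH:1]=[CH:8][CH2:6][O:9][S@:7]1=O>>N#CC/[CH:4]=[CH:1]\[CH:8]=[CH2:6].O=[S:7]=[O:9]`. Without labels, one molecule on the left, `N#CC[C@@H]1C=CCO[S@]1=O`, goes to two on the right, `C=C/C=C\CC#N` and `O=S=O`. As drawn, from left to right, this step is a retro-hetero-Diels-Alder loss of sulfur dioxide from a sultine to a diene.

Now walk round the left-hand molecule, the sultine. It is a six-membered ring of one sulfur, one oxygen and four carbons. S7 is bonded to C4 and to O9, and it carries a further oxygen outside the ring, doubly bonded. O9 links S7 to C6. C6 is a methylene carbon with two hydrogens, and it is bonded to C8. C8 and C1 each carry one hydrogen and are joined by the ring's one carbon-carbon double bond. C1 is bonded to C4, and that closes the ring. C4 bears one hydrogen and the one substituent on the ring carbons, a cyanomethyl group: a methylene carbon on C4, with the cyano group on that methylene. So the cyano group stands one carbon away from C4 and sits on no reacting atom itself. C4 and S7 are neighbours in the ring, and both are stereocentres as drawn.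

Which bonds go? Two bonds break: C4-S7, between a ring carbon and the sulfur, and C6-O9, between the methylene carbon and the ring oxygen. With both gone, S7 keeps O9 and its other oxygen and leaves as sulfur dioxide, and O9-S7 rises to a double bond. The four carbons stay joined as one chain. C4-C1 rises to a double bond, C8-C6 rises to a double bond, and C1-C8 drops to a single bond. The drawing has C4-C1 cis, with the cyanomethyl group and C8 on the same side of it. Neither C4 nor S7 is a stereocentre on the right. C4 and C6 are now the two ends of the diene, C4 with its hydrogen and the cyanomethyl group, C6 a terminal methylene.

A bond's progress is the share made of its change in Wiberg bond order from end to end of the path; the energies, electronic, in the gas phase, at B3LYP-D3(BJ)/def2-SVP, count from the minimum at the reactant end of the path. This step's barrier is 25.4 kcal/mol and its reaction energy +8.8 kcal/mol. The saddle point in numbers: C4-S7 2.35 Å (bond order 0.37) and C6-O9 1.94 Å (bond order 0.43). On the mean the two breaking bonds have come 55% of their way at the saddle point; the 276 steps of its class computed alike show a median of 55%, eight of ten between 53% and 57%: this step lies inside that span. Up to a reaction energy of +7.3 kcal/mol, their median, these steps make up the less uphill half, with saddle points at a median of 54%; the other half at 56%: in this class the bonds have come less far at the saddle points of the less uphill steps; this step is of the more uphill half. Three classes computed alike, in the order of their median reaction energies, each with that median and with the median of how far the bonds have come at its saddle points: an allylboration of an aldehyde, 88 steps: -35.9 kcal/mol, 38%; a 1,3-dipolar cycloaddition of a nitrile oxide to an imine, 49 steps: -33.2 kcal/mol, 24%; this step's class, 276 steps: +7.3 kcal/mol, 55%. On a next step of this step's class allow for 2 points to either side of the class's median: eight of ten or more of its steps lie within that; less far the less uphill that next step is. A basis as small as def2-SVP describes oxidised sulfur poorly. With the geometries unchanged, a better level, ωB97M-V/def2-TZVP, gives this step a reaction energy of +4.9 kcal/mol. ωB97M-V/def2-TZVP also gives this step a barrier of 30.6 kcal/mol, though it may overshoot there.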